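`C[Si](C)(C)[C:1](=[O:6])[CH:7]=[C:5]=[O:10].CO[C:8]#[CH:3]`

Question: what changes, bond by bond, between the two sides of this step, and what reaction energy goes with it?

A trimethylsilyl group sits on C1 of `C[Si](C)(C)[C:1](=[O:6])[CH:7]=[C:5]=[O:10]`, the carbon that carries the carbonyl oxygen O6, and C7, bearing hydrogen, links C1 to the ketene carbon C5, which carries O10. A methoxy group sits on C8 of `CO[C:8]#[CH:3]`, and the other alkyne carbon, C3, bears hydrogen. The product side is `CO[c:8]1[o:6][c:1]([Si](C)(C)C)[cH:7][c:5](=[O:10])[cH:3]1`.

As drawn, from left to right, this step is a [4+2] cycloaddition of an alpha-oxoketene with an alkyne to a 4H-pyran-4-one.

The left side holds two molecules, a ketene and an alkyne; the right side holds one. Two bonds form. O6-C8 joins the carbonyl oxygen to the alkyne carbon with the methoxy group, and C5-C3 joins the ketene carbon to the alkyne carbon with the hydrogen. No pair of atoms bonded on the left comes apart on the right. O6-C1 drops to a single bond, and C7-C5 drops to a single bond. C1-C7 rises to a double bond. The triple bond C8-C3 becomes a double bond. The product contains a six-membered ring of five carbons and one oxygen. In the product, C8 carries two oxygens, the ring atom O6 and the methoxy oxygen.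

Everything here is at B3LYP-D3(BJ)/def2-SVP in the gas phase, the geometries and harmonic frequencies too; the two reaction energies told here are taken between the separate, relaxed molecules of the two sides, as the product side's energy less the reactant side's; in this class two molecules become one; each species counts as an ideal gas at 1 atm, 298.15 K.

In electronic energy the reaction energy is -79.0 kcal/mol, in free energy -59.5 kcal/mol: this step's correction comes to +19.5 kcal/mol.

The entropy term alone comes to +15.5 kcal/mol: the product is one molecule where two moved and turned freely, and that motion is now vibration; beside the entropy term stands +4.0 kcal/mol of zero-point energy and thermal enthalpy.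

Across all classes, over 22,021 computed steps in which two molecules become one (none larger than 28 non-hydrogen atoms), the middle one of the corrections is +18.1 kcal/mol; four in five stay between +16.1 kcal/mol and +19.7 kcal/mol; for a step whose class is not counted, that gives: electronic reaction energy plus 18.1 kcal/mol, margin 2.0 kcal/mol. The margin is too narrow for some kinds of joining, though, whose correction is only about 15 kcal/mol.

+18.8 kcal/mol is the median correction of 277 counted steps of this one class; four in five of them lie from +17.5 kcal/mol to +20.1 kcal/mol; the step told here stands inside that range.

Knowing the class sharpens the estimate: add 18.8 kcal/mol to the electronic reaction energy of a further step to reach the one in free energy, margin 1.3 kcal/mol, that range's farthest reach from its median; such a margin covers the correction alone and says nothing of how accurate either reaction energy is.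

On this step, by the count of molecules alone, -79.0 kcal/mol plus 18.1 kcal/mol gives -60.9 kcal/mol, 1.4 kcal/mol from the computed -59.5 kcal/mol: inside the count's margin of 2.0 kcal/mol.

With the class's median instead, -79.0 kcal/mol plus 18.8 kcal/mol makes -60.2 kcal/mol, 0.7 kcal/mol away from the computed -59.5 kcal/mol, inside the class's margin of 1.3 kcal/mol; here the class's rule comes nearer.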